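The groups on and next to the reacting atoms can be read off the step as drawn, `CC(N)[NH:6][CH3:7].[NH:9]=[CH2:8]>>CC(N)[NH:6][CH2:8][NH:9][CH3:7]`. Its class: steps of two public data sets, computed anew, in which bonds between the same elements form, break and change their order in the same pattern. The left side holds two molecules, neither with a formal charge. In the amine, N6 carries one hydrogen, the methyl carbon C7 and a neighbouring carbon. That neighbouring carbon bears a methyl group, a primary amino group and one hydrogen. C7 carries three hydrogens, and N6 is the one heavy atom bonded to it. The second molecule is an imine of two heavy atoms: C8 carries two hydrogens, N9 carries one hydrogen, and a double bond joins them. Hydrogen is the sole substituent on either atom of this imine.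

The substituted carbon next to N6 stands outside the list of changing bonds: its methyl group, its amino group and its bond to N6 appear on both sides of the arrow, and the hydrogen on N6 stays in place as well. Two bonds form, C8-N6 and C7-N9. One bond breaks, C7-N6. C8-N9 drops to a single bond. The methyl group of C7 therefore changes nitrogen, and every hydrogen keeps its atom. At the saddle point, the reacting atoms N6, C7, N9 and C8 form a ring of four atoms. The product is a single open chain with three nitrogens: C8 is now a methylene group between N6 and N9, and N9 bears one hydrogen and the methyl group C7.

Gas phase, electronic energies, barriers from the separated molecules; the geometries come from B3LYP-D3(BJ)/def2-SVP. -5.2 kcal/mol: by so much this step's barrier moves from B3LYP/def2-SVP, 73.1 kcal/mol, to B3LYP-D3(BJ)/def2-SVP, 67.9 kcal/mol. Over 106 steps of the class, computed alike, that change has a median of -6.7 kcal/mol; its middle eight tenths run from -8.1 kcal/mol to -5.1 kcal/mol: this step lies inside that span. The barrier at B3LYP/def2-SVP with the class's median added came within 1.6 kcal/mol of the barrier at B3LYP-D3(BJ)/def2-SVP in eight of ten or more of these steps: allow for as much on a next step of the class. This step's own sum, 66.4 kcal/mol, misses its barrier at B3LYP-D3(BJ)/def2-SVP by 1.5 kcal/mol: within the allowance; with nothing added the two barriers lie 5.2 kcal/mol apart; this step is itself among the 106 steps counted.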